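Which groups sit on the reacting atoms of `CO[C:2](/[CH:5]=[N:8]/C)=[CH:9]/[O:1][C:7](C)=O>>CO/[C:2](=[CH:5]/[N:8](C)[C:7](C)=O)[CH:9]=[O:1]`? The acetyl carbon C7 sits on O1, and O1 sits on C9. C9 is double-bonded to C2, which bears a methoxy group. C2 is joined to C5, and C5 is double-bonded to N8, which bears a methyl group.

Which bonds must change? N8-C7 forms and O1-C7 breaks. In the drawing, C9-O1 rises to a double bond and C5-C2 rises to a double bond. N8-C5 drops to a single bond and C2-C9 drops to a single bond. As drawn, from left to right, this step is a 1,5-shift of an acyl group from oxygen to nitrogen.

How hard should the attack on C7 be? The forecaster reasoned that N8 should be a modest nucleophile. The forecaster argued that the methoxy group and O1 should push density toward N8 (a mistake for the methoxy group, which donates toward C9 instead), and that the attack should come easier than for a plain imine. It reasoned that C7 should be electrophilic enough to accept the nitrogen. The forecaster pictured one passage through a tetrahedral arrangement at C7 with separated charges. It expected the gas phase to leave that separation unstabilised, and it expected a slow but feasible thermal process.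

What should the exchange of bonds be worth? The forecaster argued that an amide carbon-nitrogen bond would replace a weaker enol ester carbon-oxygen bond. It expected the aldehyde of the product to be stabilised by the methoxy group and the amide nitrogen, though it was probably mistaken about the methoxy group, which there donates toward C5 and not into the aldehyde. It concluded that the exchange should release energy.

How high is the barrier? The level is ωB97M-V/def2-TZVP//B3LYP-D3(BJ)/def2-SVP in the gas phase and the energies are given in electronic energy, unless something else is named; a barrier is counted from the reactant at its lowest located minimum. The calculation gives a barrier of 17.4 kcal/mol in electronic energy above the reactant at its lowest located minimum at ωB97M-V/def2-TZVP//B3LYP-D3(BJ)/def2-SVP in the gas phase. The blind forecast of 27.0 kcal/mol for the barrier in electronic energy above the reactant at its lowest located minimum at ωB97M-V/def2-TZVP//B3LYP-D3(BJ)/def2-SVP in the gas phase was 9.6 kcal/mol too high.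

From where else can the climb be counted? A second starting point is the end of the path itself, and from there the calculation finds a barrier of 16.0 kcal/mol in electronic energy above the minimum at the reactant end of the path at ωB97M-V/def2-TZVP//B3LYP-D3(BJ)/def2-SVP in the gas phase.

Does the number depend on the level? On the geometries optimised at B3LYP-D3(BJ)/def2-SVP, the saddle point's and those of the minima on both sides, the barrier in electronic energy above the reactant at its lowest located minimum in the gas phase comes to 14.7 kcal/mol at B3LYP-D3(BJ)/def2-SVP, 15.6 kcal/mol at B3LYP-D3(BJ)/6-31G(d), 17.7 kcal/mol at M06-2X/6-31G(d), 16.0 kcal/mol at ωB97X-D/6-311+G(d,p) and 17.4 kcal/mol at ωB97M-V/def2-TZVP.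

Each of these values can be set against the one from the level of the geometries. In electronic energy in the gas phase, the change from B3LYP-D3(BJ)/def2-SVP to B3LYP-D3(BJ)/6-31G(d)//B3LYP-D3(BJ)/def2-SVP moves the barrier, counted from the reactant at its lowest located minimum, by 0.9 kcal/mol, which counts as about the same. Next, in electronic energy in the gas phase, the change from B3LYP-D3(BJ)/def2-SVP to M06-2X/6-31G(d)//B3LYP-D3(BJ)/def2-SVP raises the barrier, counted from the reactant at its lowest located minimum, by 3.0 kcal/mol. Then, in electronic energy in the gas phase, the change from B3LYP-D3(BJ)/def2-SVP to ωB97X-D/6-311+G(d,p)//B3LYP-D3(BJ)/def2-SVP raises the barrier, counted from the reactant at its lowest located minimum, by 1.3 kcal/mol.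

What does a surrounding medium do? For the first solvent, going from the gas phase to a conductor-like polarizable continuum model of toluene at B3LYP-D3(BJ)/def2-SVP, in electronic energy, moves the barrier, counted from the reactant at its lowest located minimum, by 1.0 kcal/mol, which counts as about the same, and going from the gas phase to the SMD (solvation model based on density) continuum model of toluene at B3LYP-D3(BJ)/def2-SVP, in electronic energy, lowers the barrier, counted from the reactant at its lowest located minimum, by 1.8 kcal/mol. For the second solvent, going from the gas phase to a conductor-like polarizable continuum model of acetonitrile at B3LYP-D3(BJ)/def2-SVP, in electronic energy, lowers the barrier, counted from the reactant at its lowest located minimum, by 1.9 kcal/mol, and going from the gas phase to the SMD (solvation model based on density) continuum model of acetonitrile at B3LYP-D3(BJ)/def2-SVP, in electronic energy, lowers the barrier, counted from the reactant at its lowest located minimum, by 2.3 kcal/mol.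

Where does the step lead? The path shows a reaction energy in electronic energy between the minima at the two ends of the path at ωB97M-V/def2-TZVP//B3LYP-D3(BJ)/def2-SVP in the gas phase that comes to -2.3 kcal/mol. The path also shows a reaction energy in electronic energy between the minima at the two ends of the path at B3LYP-D3(BJ)/def2-SVP in the gas phase that comes to -4.0 kcal/mol. The step has a reaction energy in electronic energy between the separate, relaxed molecules of the two sides at ωB97M-V/def2-TZVP//B3LYP-D3(BJ)/def2-SVP in the gas phase that comes to -5.1 kcal/mol. The blind forecast of -16.0 kcal/mol for the reaction energy in electronic energy between the separate, relaxed molecules of the two sides at ωB97M-V/def2-TZVP//B3LYP-D3(BJ)/def2-SVP in the gas phase was 10.9 kcal/mol too low.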